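`C[C:4]1=[CH:2]C[CH:7]=[CH:3]1.FC[CH:8]=[O:5]`

What does exchanging one group on C4 change in this reaction, and what does it leave in place? The methyl member runs as `C[C:4]1=[CH:2]C[CH:7]=[CH:3]1.FC[CH:8]=[O:5]>>C[C:4]1=[CH:3][C@@H:7]2C[C@H:2]1[C@H:8](CF)[O:5]2`, and the chloro member runs as `Cl[C:4]1=[CH:2]C[CH:7]=[CH:3]1.FC[CH:8]=[O:5]>>FC[C@@H:8]1[C@H:2]2C[C@H:7]([CH:3]=[C:4]2Cl)[O:5]1`. The two reactions differ in that one group and in nothing else. Both use the aldehyde `O=CCF`, and each partner across from it is a five-membered carbon ring, `CC1=CCC=C1` in one case and `ClC1=CCC=C1` in the other.

Reading the drawings, two bonds form: C2-C8 and C7-O5. C4-C3 rises to a double bond, while C2-C4, C3-C7 and C8-O5 each drop to a single bond. The varied group stands on C4, an atom that takes part in neither forming bond. C4 is bonded directly to C2, one end of C2-C8. C7, the ring carbon of the other new bond, is joined to C4 through C3.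

Three questions are open. Does the barrier respond to the exchange? Does C2-C8, the new bond at the neighbour of C4, respond differently from C7-O5? Does the step end at a different energy?

Unless something else is named, an energy here is an electronic energy at ωB97M-V/def2-TZVP on geometries from B3LYP-D3(BJ)/def2-SVP in the gas phase and a barrier is counted from the separated molecules. In the calculation, going from the methyl member to the chloro member raises the barrier in electronic energy above the separated molecules at ωB97M-V/def2-TZVP//B3LYP-D3(BJ)/def2-SVP in the gas phase by 1.1 kcal/mol, from 14.6 kcal/mol to 15.7 kcal/mol.

The transition states come next, and a convention is needed to compare them: by bond order is meant the Wiberg bond order in the IAO basis, at B3LYP-D3(BJ)/def2-SVP. C2 is the neighbour of C4. The bond to ask about next is therefore C2-C8, and then C7-O5. Which of the two has come further in the methyl member? C2-C8 is further along than C7-O5 at the transition state of the methyl member. And with the chloro group on C4? C2-C8 is further along than C7-O5 at the transition state of the chloro member. Setting the two structures side by side, the two members are about the same in the mean share of their change in bond order that the two forming bonds have made, the share of its change in bond order that C2-C8 has made, the share of its change in bond order that C7-O5 has made and the synchronicity, all at the transition state. As for the place of the saddle point on the path, the transition state is central in both members.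

The step ends in the bridged products `C[C:4]1=[CH:3][C@@H:7]2C[C@H:2]1[C@H:8](CF)[O:5]2` and `FC[C@H:8]1[O:5][C@H:7]2[CH:3]=[C:4](Cl)[C@@H:2]1C2`, in which C2-C8 and C7-O5 both stand complete. For the end of the path, the reaction energy in electronic energy between the separate, relaxed molecules of the two sides at ωB97M-V/def2-TZVP//B3LYP-D3(BJ)/def2-SVP in the gas phase for the methyl member, -16.3 kcal/mol, and that for the chloro member, -15.4 kcal/mol, are about the same.

How far does the effect on the barrier hang on the method? The barrier in electronic energy above the separated molecules at B3LYP-D3(BJ)/def2-SVP in the gas phase for the chloro member, 10.9 kcal/mol, is higher than that for the methyl member, 9.6 kcal/mol.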